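`O=C[C:9]([CH:6]=[CH2:5])=[CH2:4].C/[N:2]=[CH:3]/C1OCCO1`

One group is all that separates these two reactions: the group on C3, which is 1,3-dioxolan-2-yl in one member and ethyl in the other. The 1,3-dioxolan-2-yl member is drawn as `O=C[C:9]([CH:6]=[CH2:5])=[CH2:4].C/[N:2]=[CH:3]/C1OCCO1>>C[N:2]1[CH2:5][CH:6]=[C:9](C=O)[CH2:4][C@@H:3]1C1OCCO1`. The ethyl member is drawn as `O=C[C:9]([CH:6]=[CH2:5])=[CH2:4].CC/[CH:3]=[N:2]/C>>CC[C@@H:3]1[CH2:4][C:9](C=O)=[CH:6][CH2:5][N:2]1C`.

Both start from the diene `[CH2:5]=[CH:6][C:9](=[CH2:4])C=O`. Two bonds form, C4-C3 and C5-N2, and they close a ring of six atoms. C3-N2 drops to a single bond, C4-C9 and C6-C5 drop to single bonds, and C9-C6 rises to a double bond. The changed group sits directly on C3, an atom that gains a bond, and N2 is bonded to that same atom.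

What does this one change do to the barrier? Unless something else is named, an energy here is an electronic energy at ωB97M-V/def2-TZVP on geometries from B3LYP-D3(BJ)/def2-SVP in the gas phase and a barrier is counted from the separated molecules. Going from the 1,3-dioxolan-2-yl member to the ethyl member raises the barrier in electronic energy above the separated molecules at ωB97M-V/def2-TZVP//B3LYP-D3(BJ)/def2-SVP in the gas phase by 2.3 kcal/mol, from 21.9 kcal/mol to 24.2 kcal/mol.

What do the two transition states look like? The reacting atoms form a ring of six atoms at each of them, endo in the 1,3-dioxolan-2-yl member and endo in the ethyl member. Where on the path do they stand? The transition state is early in both members.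

How far has C4-C3 come, the new bond at the carbon that carries the group, and how far has C5-N2 come? Bond orders are Wiberg bond orders in the IAO basis and charges are IAO charges, at B3LYP-D3(BJ)/def2-SVP. The two members are about the same in the share of its change in bond order that C4-C3 has made, the share of its change in bond order that C5-N2 has made, the charge on C4 and the charge on C5, all at the transition state. At the transition state of the ethyl member, C5-N2 and C4-C3 are about equally far along.

What charge sits on C3, the atom carrying the group? The charge on C3 at the transition state of the 1,3-dioxolan-2-yl member, -0.02 e, is more negative than that at the transition state of the ethyl member, 0.03 e. And what charge sits on its neighbour N2? The charge on N2 at the transition state of the 1,3-dioxolan-2-yl member, -0.28 e, is more negative than that at the transition state of the ethyl member, -0.25 e.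

Where does each reaction end? The 1,3-dioxolan-2-yl member closes to `CN1CC=C(C=O)C[C@@H]1C1OCCO1`, and the ethyl member closes to `CC[C@@H]1CC(C=O)=CCN1C`. For these two ring closures, the reaction energy in electronic energy between the separate, relaxed molecules of the two sides at ωB97M-V/def2-TZVP//B3LYP-D3(BJ)/def2-SVP in the gas phase for the 1,3-dioxolan-2-yl member, -39.9 kcal/mol, is lower than that for the ethyl member, -36.7 kcal/mol.

Last, the barriers again: the barrier in electronic energy above the separated molecules at B3LYP-D3(BJ)/def2-SVP in the gas phase for the ethyl member, 18.2 kcal/mol, is higher than that for the 1,3-dioxolan-2-yl member, 14.0 kcal/mol.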